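A: On seeing `C([N:8](C1[C@H](C)COC[C@H]1C)[C@H]1C[C@](C(C)C)(CC1)C(NCc1cc(C(F)(F)F)cc(C(F)(F)F)c1)=O)CC[CH2:4][Br:1]>>c1c(C(F)(F)F)cc(C(F)(F)F)cc1CNC(=O)[C@@]1(C[C@H]([N+:8]2(C3[C@H](C)COC[C@H]3C)[CH2:4]CCC2)CC1)C(C)C.[Br-:1]`, the forecaster thought of charge: a neutral molecule would have to yield two separated charges.

B: Name the step as drawn.

A: As drawn, the step is a ring closure in which an amine expels bromide from its own chain.

B: What would that separation cost?

A: The forecaster reasoned that the transition state must pay for it through electrostatic attraction and the polarizability of the molecule. It expected N8-C4 to be longer than a finished bond and C4-Br1 to be stretched past its normal length.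

B: What would help the closure, and what would hinder it?

A: The forecaster thought the four-carbon tether favourable for a five-membered closure. It reasoned that a primary carbon at C4 would help too. Against this, it argued that a fourth bond on N8 would compress the substituents there and raise the barrier.

B: Would the rest of the molecule offer any relief?

A: The forecaster judged that the high polarizability of so large a molecule would stabilize the developing charges. It guessed that the amide hydrogen might reach the departing bromide and lower the barrier.

B: What did it commit to in the end?

A: The forecaster concluded with one barrier and two lengths at the saddle point, for N8-C4 and C4-Br1.

B: Then to the calculation. What stands behind its numbers?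

A: Geometries and energies were taken from the neural network potential OrbMol v2. Throughout, the scale is gas-phase electronic energy, from the minimum on the reactant side, where nothing else is named.

B: How high is the step?

A: The climb comes out as a barrier of 26.7 kcal/mol. The blind guess of 23.0 kcal/mol for the barrier lies 3.7 kcal/mol under the calculated value. A single starting conformer stands behind the barrier.

B: And the two sides compared?

A: The step shows a reaction energy that comes to -1.0 kcal/mol from the first minimum to the last, with the products together as an ion pair.

B: What do the two changing bonds look like at the saddle point?

A: GFN2-xTB yielded the bond orders, of Wiberg's kind. The saddle point has a bond order of 0.33 for N8-C4 at the transition state and a bond order of 0.55 for C4-Br1.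

B: Now the lengths, bond by bond. What about the new bond to nitrogen?

A: The computation returns N8-C4 measuring 1.52 Å at the path's product end and N8-C4 measuring 2.06 Å in the transition structure. The forecast of 2.05 Å for N8-C4 is 0.01 Å shorter than the calculated value.

B: And the bond to bromine?

A: The optimised structures give C4-Br1 at 1.95 Å in the path's first minimum and C4-Br1 measuring 2.51 Å at the saddle. The guess of 2.60 Å for C4-Br1 is 0.09 Å longer than the calculated value. The potential was trained to match ωB97M-V/def2-TZVPD.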